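How high is the barrier for the step `CC(=O)OC[C:8]1=[CH:6][C@H:9](C)[O:5]1>>CC(=O)OC[C:8](/[CH:6]=[CH:9]/C)=[O:5]`, and how far does that number differ from level to level?

Begin with the bonds: O5-C9 breaks, O5-C8 rises to a double bond, C6-C9 rises to a double bond and C8-C6 drops to a single bond. As drawn, the ring on the left has four atoms: O5, C8, C6 and C9. C8 carries the methylene group with the acetate ester, and C9 carries the methyl group. On the right the ring is open, C8 is a ketone carbon and the double bond between C6 and C9 is drawn trans.

As drawn, from left to right, this step is a four-electron ring opening of a 2H-oxete.

The saddle point and the minima on both sides were optimised at B3LYP-D3(BJ)/def2-SVP, and every other level here is a single point on those geometries. That leaves some open questions. How high is the barrier at the level of the geometry? What does each other level give for the barrier and for the reaction energy? In which direction does each shift go, and by how much?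

One convention for what comes: unless something else is named, an energy here is an electronic energy at B3LYP-D3(BJ)/def2-SVP in the gas phase, and a barrier is counted from the reactant at its lowest located minimum.

The optimised saddle point gives a barrier in electronic energy above the reactant at its lowest located minimum at B3LYP-D3(BJ)/def2-SVP in the gas phase that comes to 22.2 kcal/mol. The step as a whole comes with a -29.6 kcal/mol reaction energy in electronic energy between the separate, relaxed molecules of the two sides at B3LYP-D3(BJ)/def2-SVP in the gas phase.

Take the basis set next, with B3LYP-D3(BJ)/6-31G(d) as the level to look at. Here the calculation has a barrier in electronic energy above the reactant at its lowest located minimum at B3LYP-D3(BJ)/6-31G(d)//B3LYP-D3(BJ)/def2-SVP in the gas phase that comes to 21.7 kcal/mol. The step as a whole comes with a -29.3 kcal/mol reaction energy in electronic energy between the separate, relaxed molecules of the two sides at B3LYP-D3(BJ)/6-31G(d)//B3LYP-D3(BJ)/def2-SVP in the gas phase. Going from B3LYP-D3(BJ)/def2-SVP to B3LYP-D3(BJ)/6-31G(d)//B3LYP-D3(BJ)/def2-SVP, in electronic energy in the gas phase, moves the barrier, counted from the reactant at its lowest located minimum, by 0.4 kcal/mol, which counts as about the same.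

Now B3LYP/6-31G(d), with that same basis set. The saddle point stands at a barrier in electronic energy above the reactant at its lowest located minimum at B3LYP/6-31G(d)//B3LYP-D3(BJ)/def2-SVP in the gas phase that comes to 22.3 kcal/mol. For the two sides of the step there is a -28.9 kcal/mol reaction energy in electronic energy between the separate, relaxed molecules of the two sides at B3LYP/6-31G(d)//B3LYP-D3(BJ)/def2-SVP in the gas phase. Going from B3LYP-D3(BJ)/def2-SVP to B3LYP/6-31G(d)//B3LYP-D3(BJ)/def2-SVP, in electronic energy in the gas phase, moves the barrier, counted from the reactant at its lowest located minimum, by 0.1 kcal/mol, which counts as about the same.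

Two levels remain, and they share one basis set. The first of them yields a barrier in electronic energy above the reactant at its lowest located minimum at M06-2X/6-311+G(d,p)//B3LYP-D3(BJ)/def2-SVP in the gas phase that comes to 26.9 kcal/mol. Its value for the step as a whole is a -26.7 kcal/mol reaction energy in electronic energy between the separate, relaxed molecules of the two sides at M06-2X/6-311+G(d,p)//B3LYP-D3(BJ)/def2-SVP in the gas phase. Going from B3LYP-D3(BJ)/def2-SVP to M06-2X/6-311+G(d,p)//B3LYP-D3(BJ)/def2-SVP, in electronic energy in the gas phase, raises the barrier, counted from the reactant at its lowest located minimum, by 4.7 kcal/mol.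

The second yields a barrier in electronic energy above the reactant at its lowest located minimum at ωB97X-D/6-311+G(d,p)//B3LYP-D3(BJ)/def2-SVP in the gas phase that comes to 24.5 kcal/mol. Its value for the step as a whole is a -27.0 kcal/mol reaction energy in electronic energy between the separate, relaxed molecules of the two sides at ωB97X-D/6-311+G(d,p)//B3LYP-D3(BJ)/def2-SVP in the gas phase. Going from B3LYP-D3(BJ)/def2-SVP to ωB97X-D/6-311+G(d,p)//B3LYP-D3(BJ)/def2-SVP, in electronic energy in the gas phase, raises the barrier, counted from the reactant at its lowest located minimum, by 2.3 kcal/mol.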